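Which bonds change in the step `COC(=O)[CH:6]=[N+:5]=[N-:8].CN(C)[C:7]#[N:9]>>COC(=O)[C@H:6]1[N:5]=[N:8][N:9]=[C:7]1N(C)C`, and how high is its barrier?

At the saddle point the reacting atoms form a ring of five atoms: C6, N5, N8, N9 and C7. As drawn, from left to right, this step is a 1,3-dipolar cycloaddition of a diazo compound to a nitrile.

One reactant, `COC(=O)[CH:6]=[N+:5]=[N-:8]`, is methyl diazoacetate. Its carbon C6 carries one hydrogen and the methyl ester group, and a double bond joins it to N5. A double bond also joins N5 to the terminal atom N8. As drawn, N5 bears a formal positive charge and N8 a formal negative charge, and the two cancel in the neutral molecule. The other reactant, `CN(C)[C:7]#[N:9]`, is dimethylcyanamide: a cyano group whose carbon C7 is bonded to the nitrogen of a dimethylamino group, with a triple bond from C7 to N9. C7 bears no hydrogen, and N9 bears no substituent.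

The two ends of the chain C6, N5, N8 meet the two atoms of the cyano group. Two bonds form: C6-C7 joins the two carbons, and N8-N9 joins the two nitrogens at the ends. In the same step C6-N5 drops to a single bond, and C7-N9 drops to a double bond. N5-N8 is drawn as a double bond on both sides of the arrow. The ester group and the dimethylamino group take no part in the drawn bond changes.

The product, `COC(=O)[C@H:6]1[N:5]=[N:8][N:9]=[C:7]1N(C)C`, is a new ring of five atoms with no formal charge. In it C6 is a stereocentre bearing the hydrogen and the ester group, and C7 bears the dimethylamino group.

B3LYP-D3(BJ)/def2-SVP for energies, geometries and harmonic frequencies alike, ideal gases at 298.15 K and 1 atm each; in this class two molecules meet at the saddle point, and barriers count from the separated molecules. Added here are the changes in zero-point energy and thermal enthalpy and the entropy term, which is minus the temperature times the change in entropy. 20.7 kcal/mol in electronic energy, 35.1 kcal/mol in free energy: a correction of +14.4 kcal/mol. By itself the entropy term is +13.7 kcal/mol: two molecules that moved freely are one unit at the saddle point, and that motion is now vibration. In the 47 reactions counted for this class the median correction is +13.9 kcal/mol, four in five from +12.7 kcal/mol to +14.6 kcal/mol; here it lies inside that range. For a further reaction of the class: its electronic barrier plus 13.9 kcal/mol, margin 1.2 kcal/mol: enough in at least four of five counted reactions. For this reaction the sum is 34.6 kcal/mol, the computed barrier 35.1 kcal/mol: a gap of 0.5 kcal/mol, inside the margin.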